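`COC[NH2+:8][BH3-:4].FC[CH:9]=[O:5]`

One molecule is built around N8 and B4, which are joined to each other. N8 carries a methoxymethyl group and the hydrogen H8, and B4 carries H4 and two further hydrogens. The other molecule has C9 at its reacting end: C9 carries a fluoromethyl group and one hydrogen, and O5 is joined to C9 by a double bond. The step as drawn is `COC[NH2+:8][BH3-:4].FC[CH:9]=[O:5]>>COC[NH:8][BH2:4].FC[CH2:9][OH:5]`.

The step drawn here, read from left to right, is a transfer of two hydrogens from an amine borane to a carbonyl group.

On the left N8 bears a formal positive charge and B4 a formal negative charge, and on the right both are drawn uncharged. Two bonds form, H8-O5 and H4-C9, and two break, H8-N8 and B4-H4. C9-O5 drops to a single bond. H8 goes from N8 to O5, and H4 goes from B4 to C9.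

The bonds will be followed by their lengths and bond orders, and for these, charges are IAO charges and bond orders are Wiberg bond orders in the IAO basis. Where along the path does the transition state lie? The transition state comes at 40% of the stretch of the path in which the bonds change. Judged by how far the bond changes have come at the transition state, 32% on average (under 40% early, over 60% late), the transition state is early; the per cent of the stretch says where it lies on the way, which is another measure.

The next thing to ask of this transition state is its height. Unless something else is named, an energy here is an electronic energy at B3LYP-D3(BJ)/def2-SVP in the gas phase and a barrier is counted from the complex of the two partners. How high does the transition state stand above the complex? The climb comes out as a barrier of 8.1 kcal/mol in electronic energy above the complex of the two partners at B3LYP-D3(BJ)/def2-SVP in the gas phase. Right beside it stands a barrier of 11.3 kcal/mol in electronic energy above the complex of the two partners at ωB97M-V/def2-TZVP//B3LYP-D3(BJ)/def2-SVP in the gas phase.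

Now to the bonds at the transition state. Of the two bonds that break, which has come further there? At the transition state, H8-N8 is less advanced than B4-H4. Of the two bonds that form, which has come further there? H4-C9 is further along than H8-O5 at the transition state. How do the two bonds at H4 compare? B4-H4 and H4-C9 are about equally far along at the transition state. And the two bonds at H8? H8-O5 and H8-N8 are about equally far along at the transition state.

H8 goes between N8 and O5. Do its two bonds change together along the path, or one after the other? Along the path H8-O5 and H8-N8 change together. H8-O5 is half changed at 49% of the stretch of the path in which the bonds change, and H8-N8 is half changed at 50% of that stretch. At what point of the path is each of the two bonds at H4 half changed? B4-H4 is half changed at 44% of that stretch, and H4-C9 is half changed at 45% of that stretch. Along the path the bonds change in one stage.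

The atoms to look at next are H8, between N8 and O5, and H4, between B4 and C9. The point at 50% of the stretch of the path in which the bonds change has an electronic energy at B3LYP-D3(BJ)/def2-SVP in the gas phase of 5.1 kcal/mol above the complex of the two partners, with 1.21 Å for H8-O5 (bond order 0.46), 1.27 Å for H4-C9 (0.58), 1.29 Å for H8-N8 (0.42), 1.47 Å for B4-H4 (0.35).

Then the bonds to look at are H8-O5 and H4-C9 once again. The point at 99% of that stretch has an energy of -15.6 kcal/mol, with 0.97 Å for H8-O5 (bond order 0.80), 1.11 Å for H4-C9 (0.89), 1.87 Å for H8-N8 (0.07), 2.02 Å for B4-H4 (0.05). The path goes on beyond the point at 99% of that stretch: the energy there is still 4.8 kcal/mol above the minimum at the product end of the path. The calculation gives a reaction energy that comes to -20.4 kcal/mol in electronic energy between the minima at the two ends of the path at B3LYP-D3(BJ)/def2-SVP in the gas phase.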